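The bonds to be made and broken are read off the reaction as drawn: `C/[N+:5]([CH2-:7])=[CH:3]/[C:6](C)=O.CS[C:8]#[C:4]C>>CS[C:8]1=[C:4](C)[C@@H:3]([C:6](C)=O)[N:5](C)[CH2:7]1`. The step drawn here, read from left to right, is a 1,3-dipolar cycloaddition of an azomethine ylide to an alkyne. Two bonds form, C3-C4 and C7-C8, and the drawing marks none that breaks. The ylide is an open chain with N5 at its centre. N5 carries the formal positive charge, a methyl group and a double bond to C3, and its third neighbour is C7, a methylene carbon with the formal negative charge. C3 bears one hydrogen and an acetyl group, whose carbonyl carbon is C6. In the alkyne, C4 and C8 are joined by a triple bond; C4 bears a methyl group and C8 a methylthio group. The product holds a five-membered ring of N5, C3, C4, C8 and C7, in which C4-C8 is a double bond. N5 and C7 carry no formal charge there, and N5 has three single bonds. C3 has four different substituents in the product, which is drawn with one configuration at that centre. The structures are the gas-phase ones throughout, and a solvent model is laid on them in single-point calculations; a barrier is counted from the separated molecules; one level serves throughout, B3LYP-D3(BJ)/def2-SVP, and the energies are electronic. The barrier of this step is 2.1 kcal/mol in the gas phase, 3.5 kcal/mol in a conductor-like polarizable continuum model of toluene: a change of +1.4 kcal/mol. Among the steps counted for the class, 142 in all, the median shift of the barrier is +1.4 kcal/mol; eight of ten lie between +1.0 kcal/mol and +1.7 kcal/mol; this step belongs to those counted and lies within that span. Should a further step of the class come up, the estimate of the barrier in the conductor-like model of toluene is the value in the gas phase plus 1.4 kcal/mol; the margin on that is 0.4 kcal/mol, the span's greatest distance from the median; the margin tells how well the one medium's barrier can stand in for the other's, nothing on the continuum model's accuracy. Put to this step, the rule gives 2.1 kcal/mol plus 1.4 kcal/mol, or 3.5 kcal/mol: to the tenth the barrier computed in the conductor-like model of toluene; the barrier in the gas phase, left as it is, lies 1.4 kcal/mol from the value computed in the conductor-like model of toluene.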